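Bonds to make and break in `O=[c:6]1[o:9][c:2](-c2cc(F)cc(F)c2)[n:1][s:5]1>>O=[C:6]=[O:9].Fc1cc(F)cc([C:2]#[N+:1][S-:5])c1`: C2-O9 and S5-C6 break, and the drawing has no new bond between atoms that start apart. The starting molecule is a five-membered ring of two carbons, one nitrogen, one oxygen and one sulfur, with a carbonyl oxygen on one ring carbon and an aryl group on the other. Reading the labels, C6 carries the carbonyl oxygen and sits between O9 and S5. O9 links C6 to C2. C2 is joined to N1 and carries a phenyl ring with a fluorine on each of its two meta positions. N1 is joined to S5, and neither of these two atoms carries a substituent. Opening the ring at its two breaking bonds gives two separate molecules. One is carbon dioxide, where C6-O9 rises to a double bond and C6 has a double bond to each oxygen. In the other, C2 has a triple bond to N1, N1 has a formal positive charge, and S5 is a terminal atom with a formal negative charge.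

The numbers of 30 reactions of our own computing, each, as drawn, a loss of carbon dioxide from a 1,3,4-oxathiazol-2-one to a nitrile sulfide, stand together on a card (a summary in numbers, counted over reactions of one class) of this reaction's class; these reactions all start from a 1,3,4-oxathiazol-2-one with an aryl, hetaryl, alkyl or substituted alkyl group at position 5. Electronic energies throughout, at ωB97M-V/def2-TZVP//B3LYP-D3(BJ)/def2-SVP in the gas phase; barriers are measured from the minimum at the reactant end of the path. The barriers on the card centre on a median of 42.1 kcal/mol and, for eight of ten, stay between 38.6 kcal/mol and 43.3 kcal/mol. Estimating each member by the median of all the others gives a mean absolute error of 1.7 kcal/mol, and 70% of the members come out within two kcal/mol. For this reaction the estimate, the median of the other members, is 42.0 kcal/mol. 43.3 kcal/mol is the barrier from this reaction's own calculation. That lies at the upper edge of the span of the card's middle eight tenths, within 0.1 kcal/mol of that end. The estimate missed by 1.3 kcal/mol, too low; that is smaller than the card's mean error of 1.7 kcal/mol. At the saddle point, for C2-O9 eight of ten of the card's reactions have 2.01 Å to 2.05 Å, the card estimates 2.04 Å, and the calculation gives 2.03 Å; for S5-C6 eight of ten of the card's reactions have 2.18 Å to 2.25 Å, the card estimates 2.21 Å, and the calculation gives 2.23 Å.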